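Study notes on one step: `CCC[C:6](=[CH2:1])[CH2:5][O:3][C:9]#[N:8]>>CCC[C:6]([CH2:1][N:8]=[C:9]=[O:3])=[CH2:5]`.

The forecaster's first thought on seeing the structures was that the cyanate oxygen would let go of C5 while N8 would reach for C1.

Reading the drawing for myself: O3 sits on C5 and on C9, and C9 carries N8 through a triple bond. C1 is the methylene end of the double bond at C6, and C6 also bears the propyl chain. N8-C1 forms and O3-C5 breaks. C6-C1 drops to a single bond and C5-C6 rises to a double bond. C9-O3 rises to a double bond, and N8-C9 goes from triple to double.

As drawn, from left to right, this step is a [3,3]-sigmatropic rearrangement of an allylic cyanate or thiocyanate to an isocyanate or isothiocyanate.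

The forecaster reasoned that the product should be much more stable than the reactant, because the cumulated nitrogen-carbon and carbon-oxygen double bonds should be stronger than the triple bond plus the weak oxygen-carbon single bond. It judged that so large a driving force would put the transition state on the reactant side, which would make this an early transition state. The forecaster expected N8-C1 to be still long at that point and O3-C5 to be stretched only modestly. The forecaster argued that the weak bond to C5 would ease the barrier. The forecaster assumed that the propyl group on C6 would lower it slightly. It then guessed a figure for the barrier and for both lengths.

Now for the calculation. Unless something else is named, an energy here is an electronic energy at ωB97M-V/def2-TZVP on geometries from B3LYP-D3(BJ)/def2-SVP in the gas phase and a barrier is counted from the minimum at the reactant end of the path. Overall, the step comes to a -26.0 kcal/mol reaction energy at ωB97M-V/def2-TZVP//B3LYP-D3(BJ)/def2-SVP in the gas phase, in electronic energy, between the minima at the two ends of the path. The climb comes out as a 19.4 kcal/mol barrier at ωB97M-V/def2-TZVP//B3LYP-D3(BJ)/def2-SVP in the gas phase, in electronic energy, above the minimum at the reactant end of the path. The blind forecast of 22.0 kcal/mol for the barrier in electronic energy above the minimum at the reactant end of the path at ωB97M-V/def2-TZVP//B3LYP-D3(BJ)/def2-SVP in the gas phase came out 2.6 kcal/mol too high.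

The saddle point itself carries a single imaginary frequency of 304i cm-1, and the path has a single stage. N8, C9, O3, C5, C6 and C1 form a ring of six atoms there.

Take the bond that breaks: the calculation has O3-C5 measuring 1.47 Å at the reactant end of the path. Next comes O3-C5 measuring 2.03 Å at the transition state. The forecast of 1.92 Å for O3-C5 came out 0.11 Å too short, which counts as a hit. The bond that forms is the other distance to check, with N8-C1 measuring 2.43 Å. The forecast of 2.30 Å for N8-C1 came out 0.13 Å too short, which counts as a hit. The optimised structure on the far side has N8-C1 measuring 1.45 Å at the product end of the path.

To say how far each bond has come I need a definition: by bond order is meant the Wiberg bond order in the IAO basis, by charge the IAO charge, at B3LYP-D3(BJ)/def2-SVP. The two drawn changes stand at N8-C1 with a bond order of 0.18 at the transition state and O3-C5 with a bond order of 0.35. Around the ring sit C9-O3 with a bond order of 1.51 and C5-C6 with a bond order of 1.37. Beside them I note N8-C9 with a bond order of 2.39 and C6-C1 with a bond order of 1.55.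

As progress, N8-C1 has made 19% of its change in bond order, and O3-C5 has made 59% of its change in bond order. The two forming and breaking bonds have made 39% of their change in bond order on average. At the transition state, O3-C5 is further along than N8-C1. Along the path O3-C5 changes before N8-C1. O3-C5 makes up 56% of the stretching of the two forming and breaking bonds in the imaginary mode, and N8-C1 makes up 44% of the stretching of the two forming and breaking bonds in the imaginary mode.

As to where the saddle point sits on the path, the blind forecast that the transition state would be early holds: this is an early transition state.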